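In `COC[C@H:2]1[CH:4]=[CH:6][CH2:9][O:3][C:5]1=O` a six-membered ring holds all the reacting atoms. C2 carries a methoxymethyl group and stands between the carbonyl carbon C5 and the alkene carbon C4. C5 bears the exocyclic carbonyl oxygen and is bonded to the ring oxygen O3. On its other side O3 is joined to the methylene carbon C9, and C9 is attached to the alkene carbon C6. Two bonds of the ring must break: C2-C5 breaks and C9-O3 breaks. O3-C5 rises to a double bond, and O3, C5 and the exocyclic oxygen leave as `O=C=O`. In the chain that remains, C2-C4 and C6-C9 each rise to a double bond, and C4-C6 drops to a single bond. The methoxymethyl group stays on C2 in the diene `C=C/C=C/COC`.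

The saddle point of this step and the minima on both sides were optimised at B3LYP-D3(BJ)/def2-SVP; each of the other levels is a single point on those geometries. How high is the barrier at the level of the optimisation? What do M06-2X/6-311+G(d,p) and PBE0-D3(BJ)/def2-TZVP give for it? How far does each of those two numbers stand from the first?

Unless something else is named, an energy here is an electronic energy at B3LYP-D3(BJ)/def2-SVP in the gas phase, and a barrier is counted from the reactant at its lowest located minimum. The optimised structures have a 40.9 kcal/mol barrier in electronic energy above the reactant at its lowest located minimum at B3LYP-D3(BJ)/def2-SVP in the gas phase. The first set of single points gives a 46.8 kcal/mol barrier in electronic energy above the reactant at its lowest located minimum at M06-2X/6-311+G(d,p)//B3LYP-D3(BJ)/def2-SVP in the gas phase. The second set of single points arrives at a 43.3 kcal/mol barrier in electronic energy above the reactant at its lowest located minimum at PBE0-D3(BJ)/def2-TZVP//B3LYP-D3(BJ)/def2-SVP in the gas phase.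

The two ends of the step come next, with the ring on one side and the diene and carbon dioxide on the other. The calculation finds a reaction energy in electronic energy between the separate, relaxed molecules of the two sides at B3LYP-D3(BJ)/def2-SVP in the gas phase that comes to 1.8 kcal/mol. The first set of single points has a reaction energy in electronic energy between the separate, relaxed molecules of the two sides at M06-2X/6-311+G(d,p)//B3LYP-D3(BJ)/def2-SVP in the gas phase that comes to 2.3 kcal/mol. The second set of single points gives a reaction energy in electronic energy between the separate, relaxed molecules of the two sides at PBE0-D3(BJ)/def2-TZVP//B3LYP-D3(BJ)/def2-SVP in the gas phase that comes to 2.9 kcal/mol.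

What separates each single-point barrier from the barrier at the level of the optimisation? Set against B3LYP-D3(BJ)/def2-SVP, M06-2X/6-311+G(d,p)//B3LYP-D3(BJ)/def2-SVP raises the barrier, counted from the reactant at its lowest located minimum, by 5.9 kcal/mol, both in electronic energy in the gas phase. For the second set of single points, set against B3LYP-D3(BJ)/def2-SVP, PBE0-D3(BJ)/def2-TZVP//B3LYP-D3(BJ)/def2-SVP raises the barrier, counted from the reactant at its lowest located minimum, by 2.3 kcal/mol, both in electronic energy in the gas phase.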